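`C[C@:3]1(c2c(F)c(F)c(F)c(F)c2F)[CH2:8][C:9](=O)[O:6]1`

Which bonds among C3, C8, C9 and O6 have to be made, and which have to be broken, in `C[C@:3]1(c2c(F)c(F)c(F)c(F)c2F)[CH2:8][C:9](=O)[O:6]1>>C[C:3](c1c(F)c(F)c(F)c(F)c1F)=[CH2:8].O=[C:9]=[O:6]`?

The step drawn here, read from left to right, is a loss of carbon dioxide from a beta-lactone ([2+2] cycloreversion to an alkene).

C8-C9 breaks, and C3-O6 breaks. No pair of atoms that stands apart in the reactant is joined in the products. C8-C3 rises to a double bond in the alkene, and O6-C9 rises to a double bond in carbon dioxide.

What is the molecule on the left? It is a lactone whose ring has four members: three carbons and one oxygen. The ring runs from C3 to C8, on to C9, on to O6 and back to C3. C9 is the carbonyl carbon, with its second oxygen outside the ring and doubly bonded to it.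

What sits at the reacting atoms? C3 carries a methyl group and a pentafluorophenyl group, and it is drawn with a defined configuration. That aromatic ring is joined to C3 through one carbon, and each of its other five carbons bears a fluorine. C8 is a methylene group with two hydrogens.

What stands on the right? There are two molecules. One is the alkene `[CH2:8]=[C:3](C)c1c(F)c(F)c(F)c(F)c1F`, in which C3 bears the methyl and pentafluorophenyl groups and C8 is the methylene end of the double bond. No configuration is drawn at C3 on this side. The other is carbon dioxide, `O=[C:9]=[O:6]`, with C9 at its centre, doubly bonded to O6 and to the former carbonyl oxygen.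

The geometries come from B3LYP-D3(BJ)/def2-SVP and stay the same at both levels; the comparison is of electronic energies in the gas phase; by reaction energy is meant the difference between the separate, relaxed molecules of the two sides.

The reaction energy of this step is -10.5 kcal/mol at B3LYP-D3(BJ)/def2-SVP, -16.5 kcal/mol at B3LYP-D3(BJ)/def2-TZVP: the reaction energy shifts by -6.0 kcal/mol.

Among the 172 steps counted for this class, the shift has a median of -6.0 kcal/mol, eight of ten from -6.7 kcal/mol to -5.1 kcal/mol; this step, one of those counted, lies inside that span.

On a further step of the class, the reaction energy at B3LYP-D3(BJ)/def2-TZVP is estimated as the one at B3LYP-D3(BJ)/def2-SVP less 6.0 kcal/mol, allowing 0.9 kcal/mol, that span's farthest reach from its median; such a margin covers the move from one level to the other and says nothing of the error left at the second.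

On this step -10.5 kcal/mol less 6.0 kcal/mol gives -16.5 kcal/mol, which is the value computed at B3LYP-D3(BJ)/def2-TZVP to the tenth.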